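Which bonds have to be made and which are lost in `C=C[C:7]#[N+:8][O-:5].CN(C)C(=O)[C:2]#[N:1]>>C=C[c:7]1[n:8][o:5][c:2](C(=O)N(C)C)[n:1]1`, and what stands at the reacting atoms?

As drawn, from left to right, this step is a 1,3-dipolar cycloaddition of a nitrile oxide to a nitrile.

Two bonds have to be made, C7-N1 and O5-C2; none is drawn as broken. The left side holds two molecules. The first, `C=C[C:7]#[N+:8][O-:5]`, is a nitrile oxide: C7 is triply bonded to N8, N8 carries a formal positive charge and is singly bonded to O5, and O5 carries a formal negative charge. A vinyl group stands on C7. The second, `CN(C)C(=O)[C:2]#[N:1]`, is a nitrile: C2 is triply bonded to N1 and is attached to the carbonyl carbon of a dimethylamide group. The right side holds one molecule, `C=C[c:7]1[n:8][o:5][c:2](C(=O)N(C)C)[n:1]1`. Its five-membered ring runs C7, N8, O5, C2, N1 and closes back to C7. The ring carries no formal charge, and its two nitrogens, N1 and N8, bear no further group. O5 is the one oxygen of the ring. C7-N8 and N1-C2 are triple bonds on the left and double bonds in the ring as written with localised bonds.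

The geometries come from B3LYP-D3(BJ)/def2-SVP and stay the same at both levels; electronic energies in the gas phase are used throughout; by reaction energy is meant the difference between the separate, relaxed molecules of the two sides. This step's reaction energy is -49.3 kcal/mol at B3LYP/def2-SVP and -54.0 kcal/mol at B3LYP-D3(BJ)/def2-SVP; the shift is -4.7 kcal/mol. In this class, with 66 steps counted, the shift has a median of -4.4 kcal/mol, eight of ten from -5.0 kcal/mol to -3.7 kcal/mol; among those counted, this step lies inside that span. With a further step of this class in hand, the reaction energy at B3LYP-D3(BJ)/def2-SVP is estimated as the one at B3LYP/def2-SVP less 4.4 kcal/mol, allowing 0.7 kcal/mol (how far the span above reaches from its median); that margin is on the change of level alone. Applied to this step, the rule turns -49.3 kcal/mol into -53.7 kcal/mol (less 4.4 kcal/mol); at B3LYP-D3(BJ)/def2-SVP the calculation gives -54.0 kcal/mol, 0.3 kcal/mol away, inside the margin.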